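Let us start with what the drawing gives us. The reactant `C[C:4]1=[N:1][CH2:8]C[O:9]1` is a ring of five atoms. C4 bears a methyl group, is doubly bonded to N1 and singly bonded to the ring oxygen O9. N1 is joined to the methylene carbon C8, which carries H8, and a second methylene group links C8 to O9. The product `C[C-:4]=[N+:1]=[CH:8]C[OH:9]` is an open chain. C4 has a formal negative charge, N1 a formal positive charge with double bonds drawn to both carbon neighbours, and the chain ends in a hydroxyl group on O9.

Three bonds are rewritten in the drawing. C4-O9 breaks, and that opens the ring. C8-H8 breaks. O9-H8 forms. The reacting atoms make a ring of five atoms at the transition state.

What would one expect from the structures alone? The forecaster reasoned that the charge-separated product should be costly and that the methyl group on C4 would offset hardly any of that cost. It thought that the hydrogen would have an awkward way across the opening ring, and from these two costs it guessed its barrier. The forecaster pictured the ring bond to oxygen giving way at the outset, since it judged that bond the weakest and most polarised. The freed oxygen would then pull the hydrogen from C8, so the forecaster expected the carbon-hydrogen bond to lengthen before the oxygen-hydrogen bond had formed to any degree. The forecaster argued that a product so costly should have a transition state that looks like it, hence a late one. It expected a single saddle with two distinguishable stages, ring opening and then hydrogen transfer.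

Now we walk the path. Two conventions go on the board: by bond order is meant the Wiberg bond order in the IAO basis, and unless something else is named, an energy here is an electronic energy at B3LYP-D3(BJ)/def2-SVP in the gas phase, and a barrier is counted from the minimum at the reactant end of the path.

Where is the hydrogen when the energy peaks, and what is the ring bond doing there? The calculation gives that at 25% of the stretch of the path in which the bonds change the electronic energy at B3LYP-D3(BJ)/def2-SVP in the gas phase is 90.8 kcal/mol above the minimum at the reactant end of the path, with O9-H8 at 1.17 Å (bond order 0.53), C4-O9 at 1.49 Å (0.85), C8-H8 at 1.75 Å (0.32). This point is the saddle itself: the transition state lies at 25% of the stretch of the path in which the bonds change. On its position, the blind forecast that the transition state would be late does not hold: judged by how far the bond changes have come, the transition state is central.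

The climb comes out of the calculation as a barrier of 90.8 kcal/mol in electronic energy above the minimum at the reactant end of the path at B3LYP-D3(BJ)/def2-SVP in the gas phase. On the same geometries the second functional gives a barrier of 91.6 kcal/mol in electronic energy above the minimum at the reactant end of the path at ωB97M-V/def2-TZVP//B3LYP-D3(BJ)/def2-SVP in the gas phase. On the height, the blind forecast of 70.0 kcal/mol for the barrier in electronic energy above the minimum at the reactant end of the path at B3LYP-D3(BJ)/def2-SVP in the gas phase came out 20.8 kcal/mol too low.

Next we ask in what sequence the three bonds go. For the two bonds to hydrogen the calculation gives that C8-H8 is half changed at 20% of the stretch of the path in which the bonds change and that O9-H8 is half changed at 22% of that stretch. On that pair, the blind forecast that C8-H8 would change before O9-H8 along the path does not hold: along the path C8-H8 and O9-H8 change together. The ring bond is the remaining one: C4-O9 is half changed at 60% of the stretch of the path in which the bonds change. As for the sequence, along the path O9-H8 changes before C4-O9, and along the path C4-O9 lags behind C8-H8. So the blind forecast that the ring bond to oxygen would give way first does not hold. On the shape of the path, the blind forecast that the path would run in two stages does not hold: the path runs in one stage.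

What is left to look at beyond the saddle is the distance between C4 and O9 and the energy that goes with it. Near the product end the calculation gives that at 97% of the stretch of the path in which the bonds change the electronic energy at B3LYP-D3(BJ)/def2-SVP in the gas phase is 68.6 kcal/mol above the minimum at the reactant end of the path, with O9-H8 at 0.97 Å (bond order 0.85), C4-O9 at 2.19 Å (0.17), C8-H8 at 2.55 Å (0.01).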